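`CC[C@H:1]([C:6]#[CH:8])[O:3][CH:4]=[CH2:2]`

An ethyl group, a hydrogen, an ethynyl group and the ether oxygen O3 sit on C1 of the reactant in `CC[C@H:1]([C:6]#[CH:8])[O:3][CH:4]=[CH2:2]>>CC[CH:1]=[C:6]=[CH:8][CH2:2][CH:4]=[O:3]`.

The step drawn here, read from left to right, is a propargyl Claisen-type [3,3]-sigmatropic rearrangement to an allene.

What does the reactant hold at its two arms? It is an ether, and O3 links C1 to a vinyl group. In that group, C4 bears one hydrogen and is double-bonded to C2, a methylene end. The other arm from C1 is a terminal alkyne: C6 is bonded to C1 and triple-bonded to C8, which bears one hydrogen. C1 is a stereocentre as drawn.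

Which bonds are made and broken between atoms? One bond forms and one breaks. C2-C8 forms, joining the two ends of the chain C2, C4, O3, C1, C6, C8. O3-C1 breaks, parting the oxygen from the carbon that bears the ethyl group. At the saddle point, these reacting atoms form a ring of six atoms.

What happens to the bonds that stay? Four of them change order as drawn. C4-O3 rises to a double bond, and C2-C4 drops to a single bond. C1-C6 rises to a double bond, and C6-C8 drops from a triple to a double bond.

What is new in the product, `CC[CH:1]=[C:6]=[CH:8][CH2:2][CH:4]=[O:3]`? It has an aldehyde group at C4 and an allene across C1, C6 and C8. C1 bears the ethyl group and a hydrogen. C8 bears a hydrogen and the new methylene link through C2 to the aldehyde carbon.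

Geometries from B3LYP-D3(BJ)/def2-SVP; on them electronic energies in the gas phase, barriers from the reactant at its lowest located minimum.

This step's barrier reads 28.4 kcal/mol at B3LYP/def2-SVP and 26.4 kcal/mol at B3LYP-D3(BJ)/def2-SVP, a move by -2.0 kcal/mol.

That move has a median of -2.3 kcal/mol in its class (112 steps computed alike) and runs from -3.9 kcal/mol to -1.1 kcal/mol in eight of ten: this step lies inside that span.

For a next step of this class computed alike: add the class's median to the barrier at B3LYP/def2-SVP and allow for 1.6 kcal/mol: so near the sum came to the barrier at B3LYP-D3(BJ)/def2-SVP in eight of ten or more of these steps.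

For this step the sum is 26.1 kcal/mol and the barrier at B3LYP-D3(BJ)/def2-SVP 26.4 kcal/mol: 0.3 kcal/mol apart, within the allowance.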